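For the step `Cl[Si:3]Cl.Clc1cccc([SiH3:7])c1>>Clc1cccc([SiH2:7][SiH:3](Cl)Cl)c1`, which bonds change, what does the transition state look like, and how high is the barrier?

Si3-Si7 and Si3-H7 have to form, and Si7-H7 has to break. H7 therefore has to pass from Si7 to Si3, while Si3 also gains a bond to Si7. As drawn, from left to right, this step is an insertion of a silylene into the Si-H bond of a hydrosilane. Partner A is `Cl[Si:3]Cl`, which bears Si3, and partner B is `[SiH3:7]c1cccc(Cl)c1`, which bears Si7 and H7.

Si3 carries two chlorine atoms and nothing else, and it keeps both in the product. Si7 carries three hydrogen atoms, H7 among them, and the benzene ring, which bears a chlorine atom meta to Si7. The ring and the two other hydrogen atoms stay on Si7, and in the product Si3 bears two chlorine atoms, Si7 and the former H7.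

The level is B3LYP-D3(BJ)/def2-TZVP//B3LYP-D3(BJ)/def2-SVP in the gas phase, the energies are given in electronic energy and a barrier is counted from the complex of the two partners, unless something else is named. Which pairing of frontier orbitals lies closer in energy, the one from partner A to partner B or the reverse? The gap from the HOMO of partner A to the LUMO of partner B at B3LYP-D3(BJ)/def2-SVP, 6.4 eV, is larger than the gap from the HOMO of partner B to the LUMO of partner A at B3LYP-D3(BJ)/def2-SVP, 3.9 eV.

Now the transition state: how long are the three bonds there, and how far has each one come? By bond order is meant the Wiberg bond order in the IAO basis, by charge the IAO charge, at B3LYP-D3(BJ)/def2-SVP. The optimised saddle point has Si3-Si7 at 2.41 Å and Si3-H7 at 1.71 Å and Si7-H7 at 1.74 Å at the transition state. The reference for the two new bonds is Si3-Si7 at 2.34 Å at the product end of the path and Si3-H7 at 1.49 Å. The reference for the bond that breaks is Si7-H7 at 1.53 Å at the reactant end of the path.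

In terms of bond order, Si3-Si7 stands at 67% of its change in bond order at the transition state. Si3-H7 stands at 57% of its change in bond order, and Si7-H7 stands at 57% of its change in bond order. On average the three forming and breaking bonds stand at 60% of their change in bond order, with a synchronicity of 0.95 at the transition state.

How do the charges on the reacting atoms compare between the reactant end and the saddle point? Si3 has a charge of 0.49 e on Si3 at the reactant end of the path and a charge of 0.47 e on Si3 at the transition state. H7, the atom that changes partners, has a charge of -0.15 e on H7 at the reactant end of the path and a charge of -0.10 e on H7 at the transition state.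

Where between reactant and product does the saddle point lie? The transition state is late. Does anything interrupt the path on its way there? The path has a single stage.

How high is the climb? The calculation finds a barrier that comes to 21.7 kcal/mol in electronic energy above the complex of the two partners at B3LYP-D3(BJ)/def2-TZVP//B3LYP-D3(BJ)/def2-SVP in the gas phase. And where does the step end? For the whole step it gives a reaction energy of -27.0 kcal/mol in electronic energy between the minima at the two ends of the path at B3LYP-D3(BJ)/def2-TZVP//B3LYP-D3(BJ)/def2-SVP in the gas phase.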